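Which bonds have to be made and broken in `CC(C)[C:2](/[CH:6]=[CH:4]\[CH:3]=[CH2:7])=[C:1]=O>>CC(C)[C:2]1=[CH:6][CH:4]=[CH:3][CH2:7][C:1]1=O`?

As drawn, from left to right, this step is a six-electron ring closure of a dienylketene to a cyclohexa-2,4-dienone.

C1-C7 is the one new bond, and no bond breaks. Five further bonds change their order while their atoms stay joined, and no hydrogen moves from one atom to another. Reactant and product are isomers.

What does the reactant look like at these atoms? It is an open chain. C1 is the central carbon of the ketene: it is doubly bonded to C2 and to the oxygen, and it bears no hydrogen. C2 bears the isopropyl group and is joined to C6 by a single bond. C6 is doubly bonded to C4, C4 is singly bonded to C3, and C3 is doubly bonded to C7, the methylene end of the chain. C6, C4 and C3 each bear one hydrogen. The double bond between C6 and C4 is drawn cis, with C2 and C3 on the same side of it.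

Which bonds change their order? C1-C2 drops to a single bond, while the carbon-oxygen double bond at C1 stays. C2-C6 rises to a double bond. C6-C4 drops to a single bond. C4-C3 rises to a double bond. C3-C7 drops to a single bond.

What is new in the product? C1-C7 closes a six-membered ring of carbon atoms. C1 is now a ring ketone carbon, bonded to C2, C7 and the oxygen. C7 is now a ring methylene, and the isopropyl group stands on the ring at C2.

Geometries from B3LYP-D3(BJ)/def2-SVP; on them electronic energies in the gas phase, barriers from the reactant at its lowest located minimum.

From B3LYP-D3(BJ)/def2-SVP to ωB97M-V/def2-TZVP this step's barrier goes from 10.4 kcal/mol to 13.1 kcal/mol: by +2.7 kcal/mol.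

In its class, 66 steps computed alike, the same change comes to +2.7 kcal/mol in the median and to between +2.2 kcal/mol and +3.2 kcal/mol in eight of ten: this step lies inside that span.

In eight of ten or more of these steps the class's median, added to the barrier at B3LYP-D3(BJ)/def2-SVP, gave the barrier at ωB97M-V/def2-TZVP to within 0.5 kcal/mol: on a next step of the class computed alike allow for that much.

For this step too the sum came within the allowance: 13.1 kcal/mol, 0.0 kcal/mol from its barrier at ωB97M-V/def2-TZVP; with nothing added the two barriers lie 2.7 kcal/mol apart; this step is itself among the 66 steps counted.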